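The 2-furyl member: `C[N+:8]([B-:6](F)(F)[CH2:5][C:4](c1ccco1)=[CH2:2])=[CH2:7]>>C[N:8]([B:6](F)F)[CH2:7][CH2:2][C:4](c1ccco1)=[CH2:5]`. The 3-chlorophenyl member: `C[N+:8]([B-:6](F)(F)[CH2:5][C:4](c1cccc(Cl)c1)=[CH2:2])=[CH2:7]>>C[N:8]([B:6](F)F)[CH2:7][CH2:2][C:4](c1cccc(Cl)c1)=[CH2:5]`. The pair shown is made of two reactions of a single class: each time, from left to right as drawn, a transfer of the allyl group from boron to the imine carbon within the adduct of an allylborane with an imine, over a ring of six, giving an aminoborane.

Both reactions share the same six reacting atoms, which form an open chain on the left-hand side: C2, C4, C5, B6, N8, C7. They also share the same two fluorines on B6 and the same methyl group on N8. On the left-hand side of each member stands the adduct, a single molecule with two formal charges: negative on B6, positive on N8. There, B6 is bonded to C5 and N8, N8 carries a double bond to the methylene end C7, and C4 carries a double bond to the methylene end C2. On the right-hand side stands a molecule with no formal charges, in which boron has three neighbours: N8 and the two fluorines. In each member, C2-C7 is a new bond and C4-C5 rises to a double bond. C5-B6 is lost, while C2-C4 and N8-C7 each drop to a single bond.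

The one group changed is the substituent on C4. In the 2-furyl member it is a five-membered ring holding one oxygen, bonded through the ring carbon next to that oxygen. In the 3-chlorophenyl member it is a benzene ring with chlorine meta to C4. On both sides of each member the group sits directly on C4, an atom whose bonds change, and C4 stands between C2 and C5.

The structures of reactants and products were optimised once, at B3LYP-D3(BJ)/def2-SVP, and both levels use them; gas phase and electronic energy are common to the four reaction energies; right-hand side less left-hand side, taken between the reactant and the product, each at its lowest located minimum: that is either member's reaction energy; two reaction energies within 1.0 kcal/mol of each other are too close to call; otherwise the more negative one is named as the lower.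

The reaction energies at B3LYP/def2-SVP are -22.2 kcal/mol (the 2-furyl member) and -23.9 kcal/mol (the 3-chlorophenyl member): the 3-chlorophenyl member is lower in reaction energy by 1.7 kcal/mol.

For the reaction energy at B3LYP-D3(BJ)/def2-SVP the calculation returns -23.4 kcal/mol for the 2-furyl member and -24.3 kcal/mol for the 3-chlorophenyl member: too close to call, the difference being 0.9 kcal/mol.

Run the 3-chlorophenyl member's reaction forwards and the 2-furyl member's backwards, on paper: the energy of that exchange is the 3-chlorophenyl member's reaction energy less the 2-furyl member's.

Putting B3LYP-D3(BJ)/def2-SVP in place of B3LYP/def2-SVP shifts the 2-furyl member's reaction energy by -1.2 kcal/mol and the 3-chlorophenyl member's by -0.4 kcal/mol; the difference between the two changes by 0.8 kcal/mol, from -1.7 kcal/mol to -0.9 kcal/mol.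

In this class, where 182 pairs of 134 reactions are counted, a pair's difference changes by a median of 0.6 kcal/mol, against 0.6 kcal/mol for a reaction energy alone, both as sizes; in eight pairs out of ten the change is 1.5 kcal/mol or less; 123 pairs can be ranked at B3LYP/def2-SVP, and at B3LYP-D3(BJ)/def2-SVP the ranking is unchanged in 85, reversed in 3 and lost, as too close, in 35; this pair is one of the pairs counted for the class.

If a further pair from the class is to be judged, estimate the difference at B3LYP-D3(BJ)/def2-SVP by the one at B3LYP/def2-SVP; eight times out of ten the two lie within 1.5 kcal/mol; in 85 of the 123 ranked pairs the lower member stays the same; in this class one reaction energy alone shifts no more than a difference changes: 0.6 kcal/mol against 0.6 kcal/mol in the median; what is measured is the change of level, not the error of either level.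

For this pair the rule is off by 0.8 kcal/mol, a miss within the 1.5 kcal/mol that covers eight pairs in ten; at B3LYP/def2-SVP the lower reaction energy belongs to the 3-chlorophenyl member; at B3LYP-D3(BJ)/def2-SVP the call is too close.

How often such an estimate holds was counted on some computed cases of the class; for further cases it may hold less often.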